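Which bonds change in the step `CC(C)O[C:8]([CH2:4][CH2:3][CH:6]=[CH2:9])=[CH2:2]>>CC(C)O[C:8](=[CH2:4])[CH2:2][CH2:9][CH:6]=[CH2:3]`, and how high is its barrier?

C9-C2 has to be made and C3-C4 has to be broken. The step drawn here, read from left to right, is a Cope rearrangement.

The reactant is an open chain of six carbon atoms, running C2, C8, C4, C3, C6, C9. It holds two double bonds, C8-C2 at one end of the chain and C9-C6 at the other. C2 and C9 are terminal methylene carbons, each bearing two hydrogens. C8 bears no hydrogen; it carries the one substituent of the chain, an isopropoxy group bound through its oxygen. C6 bears one hydrogen. C4 and C3 are methylene groups, and the bond C3-C4 between them lies in the middle of the chain. The bond to be made therefore joins the two ends of the chain, and the bond to be broken is its middle bond. At the saddle point these reacting atoms form a ring of six atoms, in the shape of a chair.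

In the same step C9-C2 forms, C3-C4 breaks, C6-C3 rises to a double bond, C4-C8 rises to a double bond, C9-C6 drops to a single bond and C8-C2 drops to a single bond. New in the product are the bond C9-C2, which links two methylene groups, and the double bonds C4-C8 and C6-C3, which make C4 and C3 the terminal methylene carbons. The isopropoxy group remains on C8. Without its labels the product, `C=CCCC(=C)OC(C)C`, has the same structure as the reactant, `C=CCCC(=C)OC(C)C`.

Barriers from the reactant at its lowest located minimum, in electronic energy, in the gas phase, on geometries optimised at B3LYP-D3(BJ)/def2-SVP. This step's barrier reads 37.8 kcal/mol at B3LYP/def2-SVP and 35.5 kcal/mol at B3LYP-D3(BJ)/def2-SVP, a move by -2.3 kcal/mol. In its class, 506 steps computed alike, the same change comes to -2.6 kcal/mol in the median and to between -5.0 kcal/mol and -1.6 kcal/mol in eight of ten: this step lies inside that span. In eight of ten or more of these steps the class's median, added to the barrier at B3LYP/def2-SVP, gave the barrier at B3LYP-D3(BJ)/def2-SVP to within 2.4 kcal/mol: on a next step of the class computed alike allow for that much. For this step the sum is 35.2 kcal/mol and the barrier at B3LYP-D3(BJ)/def2-SVP 35.5 kcal/mol: 0.3 kcal/mol apart, within the allowance.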